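On seeing the structures, the forecaster thought of a group transfer in which the aldehyde would fall apart and hand both of its fragments to the alkene.

What do the drawn structures say? The reactants are the alkene `C[CH:9]=[CH2:1]` and the aldehyde `C[CH2:7][CH:8]=[O:6]`. The products are `[O+:6]#[C-:8]` and `C[CH2:9][CH2:1][CH2:7]C`. Between the two sides, H8-C9 forms and C7-C1 forms. C8-H8 breaks and C7-C8 breaks. In the products C8 is bonded to O6 alone. The reacting atoms form a ring of five atoms at the transition state.

What would make the step hard? The forecaster reasoned that breaking the carbon-carbon bond next to the carbonyl group would be the difficult part. It reasoned that the migrating ethyl carbon would have poor overlap with its new partner. The forecaster thought that no neighbouring group could stabilise radical or cationic character on C7. The barrier was therefore expected to be very high.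

How should the saddle point look? The forecaster expected C7-C8 to be quite stretched there, and it expected C7-C1 to be still long. The forecaster pictured the hydrogen roughly between its two carbons. The forecaster concluded that the transition state would be central.

What distances does the calculation give? The saddle point shows 1.22 Å for H8-C9 and 2.44 Å for C7-C1 and 1.55 Å for C8-H8 and 2.03 Å for C7-C8 at the transition state. The hydrogen thus lies further towards C9 than the forecaster pictured.

How much bonding stands behind these distances? A word on the measure comes first: bond orders are Wiberg bond orders in the IAO basis and charges are IAO charges, at B3LYP-D3(BJ)/def2-SVP on the data set's geometries. For the two forming bonds, the bond order of H8-C9 at the transition state, 0.59, is larger than that of C7-C1, 0.40. For the two breaking bonds, the bond order of C7-C8 at the transition state, 0.48, is larger than that of C8-H8, 0.30. The alkene bond and the carbonyl bond respond as well: the calculation gives C9-C1 with a bond order of 1.29 at the transition state and C8-O6 with a bond order of 2.18.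

How far has each bond come? On the hydrogen transfer: C8-H8 has made 66% of its change in bond order, and H8-C9 has made 62% of its change in bond order. On the two bonds to C7: C7-C8 has made 52% of its change in bond order, and C7-C1 has made 40% of its change in bond order. Across the four bonds, on average the four forming and breaking bonds stand at 55% of their change in bond order.

Where does the charge sit? The calculation gives C7 with a charge of -0.29 e, C1 with a charge of -0.24 e and C9 with a charge of -0.22 e. On the other side of the ring it gives C8 with a charge of 0.16 e and H8 with a charge of 0.14 e.

How high is the saddle point? On the convention: what follows is electronic energy at B3LYP-D3/TZVP in the gas phase wherever nothing else is named, with each barrier counted from the separate reactants, each as the data set optimised it on its own. The RGD1 data set reports no path followed from this saddle point at a DFT level; it assigned the saddle point to this reaction with a trained classifier; the energies, at B3LYP-D3/TZVP, are the set's own, and the bond orders and charges are ours, at B3LYP-D3(BJ)/def2-SVP on the set's geometries. The calculation gives a barrier of 76.3 kcal/mol in electronic energy at B3LYP-D3/TZVP in the gas phase (above the separate reactants, each as the data set optimised it on its own). For the two sides it gives a reaction energy of -17.7 kcal/mol in electronic energy at B3LYP-D3/TZVP in the gas phase (between the molecules of the two sides, each as the data set optimised it on its own). For the way back it gives a reverse barrier of 94.1 kcal/mol in electronic energy at B3LYP-D3/TZVP in the gas phase (above the separate products, each as the data set optimised it on its own).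

What became of the forecast? On the breaking carbon-carbon bond: the blind forecast of 2.10 Å for C7-C8 at the transition state came out 0.07 Å too long, which counts as a hit. On the forming carbon-carbon bond: the forecast of 2.20 Å for C7-C1 came out 0.24 Å too short. On the position of the saddle point: the blind forecast that the transition state would be central holds: this is a central transition state. On the barrier: the blind forecast of 65.0 kcal/mol for the barrier in electronic energy at B3LYP-D3/TZVP in the gas phase (above the separate reactants, each as the data set optimised it on its own) came out 11.3 kcal/mol too low.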